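Both reactions start from a ketone with a four-membered ring. In both, the ring carbon opposite the carbonyl group carries a methyl group. With labels, the ethyl member is `CC[C@:1]1(C)[CH2:8][C:4](=O)[CH2:6]1` and the phenoxy member is `C[C@@:1]1(Oc2ccccc2)[CH2:8][C:4](=O)[CH2:6]1`: C4 is the carbonyl carbon, C6 and C8 are the ring methylene carbons, and C1 is the carbon opposite C4. Each ring comes apart in the same way, drawn for the ethyl member as `CC[C@:1]1(C)[CH2:8][C:4](=O)[CH2:6]1>>CC[C:1](C)=[CH2:6].O=[C:4]=[CH2:8]`. C8-C1 breaks and C6-C4 breaks in the same step, C1-C6 rises to a double bond and C8-C4 rises to a double bond, and the products are an alkene and `C=C=O`.

The one difference is the second group on C1: an ethyl group in one member, and in the other a phenoxy group bound through its oxygen. That group sits directly on a reacting atom: C1 loses its ring bond to C8 and gains the double bond to C6. What does this one group do to the barrier, and what does it do to the transition state?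

Unless the sentence names something else, read every energy as electronic energy at ωB97M-V/def2-TZVP on geometries from B3LYP-D3(BJ)/def2-SVP in the gas phase and every barrier as measured from the reactant at its lowest located minimum. In the calculation, going from the phenoxy member to the ethyl member raises the barrier in electronic energy above the reactant at its lowest located minimum at ωB97M-V/def2-TZVP//B3LYP-D3(BJ)/def2-SVP in the gas phase by 2.2 kcal/mol, from 48.2 kcal/mol to 50.4 kcal/mol.

Now the transition state of each member. The varied group stands on C1. The next bond to ask about is C8-C1. How long is it at the saddle point? C8-C1 at the transition state of the phenoxy member, 2.57 Å, is shorter than that bond at the transition state of the ethyl member, 2.64 Å. C6-C4 is the other breaking bond, and one of its atoms, C6, is bonded to C1. What length does it reach? C6-C4 at the transition state of the ethyl member, 1.67 Å, is longer than that bond at the transition state of the phenoxy member, 1.61 Å.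

Bond orders are Wiberg bond orders in the IAO basis, at B3LYP-D3(BJ)/def2-SVP. Which of the two bonds has come further in each member? C8-C1 is further along than C6-C4 at the transition state of the phenoxy member, and at the transition state of the ethyl member, C6-C4 is less advanced than C8-C1. Over both bonds, the mean share of their change in bond order that the two breaking bonds have made at the transition state of the phenoxy member, 43%, is smaller than that at the transition state of the ethyl member, 49%. How evenly do the two bonds change? The synchronicity at the transition state of the ethyl member, 0.55, is larger than that at the transition state of the phenoxy member, 0.35. Along the path, the transition state is central in both members.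

Where does each member end up once the alkene and `C=C=O` have separated? As computed, the reaction energy in electronic energy between the separate, relaxed molecules of the two sides at ωB97M-V/def2-TZVP//B3LYP-D3(BJ)/def2-SVP in the gas phase for the ethyl member, 25.5 kcal/mol, is higher than that for the phenoxy member, 23.8 kcal/mol. The geometry calculations have barriers of their own: the barrier in electronic energy above the reactant at its lowest located minimum at B3LYP-D3(BJ)/def2-SVP in the gas phase for the ethyl member, 44.2 kcal/mol, is higher than that for the phenoxy member, 40.4 kcal/mol.

Which distance at the transition state goes along with the barrier in this pair?

In this pair the lower barrier in electronic energy above the reactant at its lowest located minimum at ωB97M-V/def2-TZVP//B3LYP-D3(BJ)/def2-SVP in the gas phase goes with the shorter C8-C1 distance at the transition state.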